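In `C/[N:3]=[CH:8]/[CH:1]=[C:7](/c1ccccc1Cl)[CH3:5]>>C[NH:3]/[CH:8]=[CH:1]\[C:7](c1ccccc1Cl)=[CH2:5]`, the bond H5-N3 has to be made and the bond H5-C5 has to be broken. As drawn, from left to right, this step is a [1,5] sigmatropic shift of hydrogen from a methyl group, cis to the imine carbon and facing the lone pair of nitrogen, to the nitrogen of a 1-azadiene, giving a dienamine.

On the reactant side, N3 carries a methyl group and is doubly bonded to C8, which bears one hydrogen. A single bond joins C8 to C1, which also bears one hydrogen, and C1 is doubly bonded to C7. C7 has no hydrogen of its own: it carries the methyl carbon C5, one of whose three hydrogens is H5, and a phenyl ring with a chlorine on the ring carbon next to the point of attachment. H5 passes from C5 to N3. On the product side, N3 is bonded to its methyl group, to the former H5 and to C8. C8-N3 drops to a single bond, C1-C8 rises to a double bond, C7-C1 drops to a single bond and C5-C7 rises to a double bond. C5 is a methylene end with two hydrogens, and C7 holds the chlorophenyl ring between that methylene end and C1. Across C1-C8, N3 and C7 are drawn cis.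

Reaction energies are differences between the reactant and the product, each at its lowest located minimum; one set of geometries, optimised at B3LYP-D3(BJ)/def2-SVP, serves both levels; the energies are electronic, in the gas phase. At M06-2X/def2-TZVP this step's reaction energy is 2.8 kcal/mol; at ωB97M-V/def2-TZVP it is 3.8 kcal/mol; that is a shift of +1.0 kcal/mol. Among the 193 steps counted for this class, the median shift is +1.1 kcal/mol, with eight of ten between +0.6 kcal/mol and +1.5 kcal/mol; this step is among those counted and lies inside that span. With a further step of this class in hand, the reaction energy at ωB97M-V/def2-TZVP is estimated as the one at M06-2X/def2-TZVP plus 1.1 kcal/mol, usually to within 0.5 kcal/mol, as far as that span reaches from the median; it is the shift's spread that the margin measures: how near either level comes to the true value is another matter. For this step the rule yields 2.8 kcal/mol plus 1.1 kcal/mol, that is 3.9 kcal/mol, where ωB97M-V/def2-TZVP gives 3.8 kcal/mol; the two values lie 0.1 kcal/mol apart, inside the margin; without the median shift the two values lie 1.0 kcal/mol apart.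

How often such an estimate holds was counted on some computed cases of the class; for further cases it may hold less often.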